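How far along its path does the saddle point of this loss of nitrogen lie, and does this step go with the others of its kind?

Let us begin at the reactant end of the path, before any bond has started to change, and take the structures slowly. The reaction as drawn is `COC(=O)O[C:1]1=[CH:2][C@@H:9](C)[N:7]=[N:8][CH2:3]1>>COC(=O)O[C:1](/[CH:2]=[CH:9]\C)=[CH2:3].[N:7]#[N:8]`. The step drawn here, read from left to right, is a retro-Diels-Alder loss of dinitrogen from a 3,6-dihydropyridazine to a diene.

Start with the reactant, `COC(=O)O[C:1]1=[CH:2][C@@H:9](C)[N:7]=[N:8][CH2:3]1`. It is a single six-membered ring of four carbons and two nitrogens. Walk round it from C1: a double bond joins C1 to C2, a single bond joins C2 to C9, and another joins C9 to N7. A double bond joins N7 to N8, a single bond joins N8 to C3, and a single bond closes the ring from C3 back to C1.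

Now look at what each ring atom carries. C1 bears an oxygen, and that oxygen is bonded to a carbonyl carbon that also holds a methoxy group, which makes a methyl carbonate group on the ring. C2 bears one hydrogen. C9 is a stereocentre with one hydrogen and a methyl group. C3 is a methylene carbon with two hydrogens. N7 and N8 bear no groups at all.

Next, the changes. Each nitrogen is bonded to one ring carbon, N7 to C9 and N8 to C3. Those are the two bonds that go: C9-N7 breaks and C3-N8 breaks. The two nitrogens leave as dinitrogen, `[N:7]#[N:8]`, and N8-N7 rises to a triple bond. The four carbons stay joined as an open chain running C3, C1, C2, C9. Along that chain, C9-C2 rises to a double bond, C1-C3 rises to a double bond, and C2-C1 drops to a single bond.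

The result is the diene `[CH2:3]=[C:1](/[CH:2]=[CH:9]\C)OC(=O)OC`. In it, C3 is a methylene end and C9 is the other end, with its hydrogen and methyl group. The two inner carbons are C1, with the carbonate oxygen, and C2, with its hydrogen. So of the two carbons that lose nitrogen, C9 bears the methyl group and C3 bears two hydrogens, while the carbonate group stands on C1, the neighbour of C3. The two bonds to follow along the path are C9-N7 and C3-N8.

Energies are electronic, at B3LYP-D3(BJ)/def2-SVP in the gas phase, counted from the minimum at the reactant end of the path; how far a bond has come means the share made of its change in Wiberg bond order between the path's two ends. This step's barrier is 12.8 kcal/mol and its reaction energy -31.4 kcal/mol. The saddle point has C9-N7 at 1.83 Å (bond order 0.57) and C3-N8 at 1.88 Å (bond order 0.56). 41%: so far, on the mean, the two breaking bonds have come at the saddle point; over 274 steps of the class, computed alike, the median is 38%, and the middle eight tenths run from 35% to 41%: this step lies at the upper edge of that span. These steps split at their median reaction energy, -31.5 kcal/mol: the more downhill half has its saddle points at a median of 38%, the other half at 39%: in this class the two halves do not part clearly; this step is of the less downhill half. Beside two other classes computed alike, from the most downhill on, each with its median reaction energy and the median of how far the bonds have come at its saddle points: this step's own class, 274 steps: -31.5 kcal/mol, 38%; 174 steps of the kind a 6 pi electrocyclic ring closure: -22.7 kcal/mol, 40%; 54 steps of the kind an ester pyrolysis (syn elimination of an acid from a carboxylic or carbonic ester): +9.6 kcal/mol, 53%.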